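I start with the drawn structures. The first molecule is `Br[C:1]#[N+:7][O-:9]`. C1 carries the bromine and is triple-bonded to N7. N7 bears the formal plus charge, and O9 at the other end bears the formal minus charge. So this chain of three atoms has two ends that can bond: C1 and O9. The second molecule is `COC(=O)[C:6](F)=[CH2:3]`. C6 and C3 share the double bond. C6 carries the fluorine and the methyl ester group. C3 carries two hydrogens and nothing else. So one end of the double bond is substituted and the other is a bare methylene.

Now the fork. Two ends meet two ends, so two pairings exist. I name each path by what the substituted carbon C6 meets. On the substituted carbon at carbon path, C1-C6 forms and O9-C3 forms: `Br[C:1]#[N+:7][O-:9].COC(=O)[C:6](F)=[CH2:3]>>COC(=O)[C@@:6]1(F)[C:1](Br)=[N:7][O:9][CH2:3]1`. Its product is `COC(=O)[C@:6]1(F)[CH2:3][O:9][N:7]=[C:1]1Br`. On the substituted carbon at oxygen path, C1-C3 forms and O9-C6 forms: `Br[C:1]#[N+:7][O-:9].COC(=O)[C:6](F)=[CH2:3]>>COC(=O)[C@:6]1(F)[O:9][N:7]=[C:1](Br)[CH2:3]1`. Its product is `COC(=O)[C@@:6]1(F)[CH2:3][C:1](Br)=[N:7][O:9]1`. On each path the double bond between C6 and C3 drops to a single bond, and the triple bond between C1 and N7 drops to a double bond. On each path the reacting atoms form a ring of five atoms.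

What would the structures alone suggest? The forecaster reasoned that C3 would be the end most receptive to C1. The forecaster argued that the carbon-oxygen bond would suit the quaternary C6. The forecaster thought that the fluorine on C6 would welcome an oxygen neighbour. The other pairing would bring C1 with its bromine up against the fluorine and the ester group on C6. The forecaster expected that the substituted carbon at oxygen path would have the lower barrier. It guessed a size for the gap as well.

Barriers are counted from the separated molecules; unless something else is named they are given in electronic energy, in the gas phase, at ωB97M-V/def2-TZVP//B3LYP-D3(BJ)/def2-SVP. The blind forecast that the substituted carbon at oxygen path would have the lower barrier holds: the barrier in electronic energy above the separated molecules at ωB97M-V/def2-TZVP//B3LYP-D3(BJ)/def2-SVP in the gas phase on the substituted carbon at carbon path, 11.8 kcal/mol, is higher than that on the substituted carbon at oxygen path, 8.9 kcal/mol. As to the size of the gap, the blind forecast of 3.0 kcal/mol for the gap by which the substituted carbon at oxygen path would lie below the other, both barriers taken in electronic energy above the separated molecules at ωB97M-V/def2-TZVP//B3LYP-D3(BJ)/def2-SVP in the gas phase, came out 0.1 kcal/mol too large, which counts as a hit.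

Now I follow each path to its saddle point. Charges are IAO charges and bond orders are Wiberg bond orders in the IAO basis, at B3LYP-D3(BJ)/def2-SVP.

I take the substituted carbon at carbon path. On average the two forming bonds stand at 27% of their change in bond order at the transition state of the substituted carbon at carbon path. O9-C3 and C1-C6 are about equally far along at the transition state of the substituted carbon at carbon path. I put a number on that balance: this path has a synchronicity of 0.97 at the transition state of the substituted carbon at carbon path. On the two carbons of the old double bond I read 0.21 e on C6 at the transition state of the substituted carbon at carbon path and -0.25 e on C3.

Now the substituted carbon at oxygen path. On average the two forming bonds stand at 21% of their change in bond order at the transition state of the substituted carbon at oxygen path. This path shows a synchronicity of 0.70 at the transition state of the substituted carbon at oxygen path. On the same two carbons I read 0.26 e on C6 at the transition state of the substituted carbon at oxygen path and -0.32 e on C3.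

Time to commit. The substituted carbon at oxygen path is favoured over the substituted carbon at carbon path, of the paths computed. I pin down the gap: the barrier in electronic energy above the separated molecules at ωB97M-V/def2-TZVP//B3LYP-D3(BJ)/def2-SVP in the gas phase of the substituted carbon at carbon path lies 2.9 kcal/mol above that of the substituted carbon at oxygen path.

What else sets the two saddle points apart? I look at the two ends of the first molecule. At the oxygen end, the charge on O9 at the transition state of the substituted carbon at oxygen path, -0.30 e, is more negative than that at the transition state of the substituted carbon at carbon path, -0.27 e. At the carbon end, the charge on C1 at the transition state of the substituted carbon at oxygen path, -0.12 e, and that at the transition state of the substituted carbon at carbon path, -0.12 e, are about the same. Where on the path do the saddle points stand? The transition state is early in both paths.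

Then I turn to the products: the reaction energy in electronic energy between the separate, relaxed molecules of the two sides at ωB97M-V/def2-TZVP//B3LYP-D3(BJ)/def2-SVP in the gas phase on the substituted carbon at carbon path, -52.5 kcal/mol, is higher than that on the substituted carbon at oxygen path, -62.0 kcal/mol.

One last check on the barriers. The barrier in electronic energy above the separated molecules at B3LYP-D3(BJ)/def2-SVP in the gas phase on the substituted carbon at oxygen path, 3.7 kcal/mol, is lower than that on the substituted carbon at carbon path, 7.2 kcal/mol.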